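In the reaction as drawn, `COC(=O)C[C:8]#[N+:9][N-:7][CH:1]=[CH2:3]>>COC(=O)C[C:8]1=[N:9][N:7]=[CH:1][CH2:3]1`, C8 carries a methylene group that bears the methyl ester, and N7 carries a vinyl group made up of C1 and C3. As drawn, from left to right, this step is a 1,5-electrocyclisation of an N-vinyl nitrile imine. The reactant is an open chain whose reacting part has five atoms joined in sequence: C8, N9, N7, C1 and C3. C8 is triply bonded to N9, which bears the formal positive charge. N7, the next atom along the chain, bears the formal negative charge and is singly bonded to both N9 and C1. C1 is a vinyl carbon with one hydrogen, doubly bonded to C3, the terminal methylene carbon with two hydrogens. C8 has no hydrogen; its neighbours are N9 and the methylene carbon of the side chain. That side chain runs on to the carbonyl carbon of the ester group, whose two oxygens and methyl group stand outside the reacting atoms. The two ends of the chain, C8 and C3, share no bond in the reactant. One bond forms in this step: C8-C3, which joins those two ends. The remaining changes are changes of order along the chain. C8-N9 drops from a triple to a double bond. N7-C1 rises to a double bond. C1-C3 drops to a single bond. N7-N9 is drawn as a single bond on both sides. No hydrogen changes its place, and the bonds of the side chain stay as drawn. The product, `COC(=O)C[C:8]1=[N:9][N:7]=[CH:1][CH2:3]1`, is a neutral five-membered ring in which the ester side chain stands on C8 and C3 is a ring methylene. Counted from the reactant at its lowest located minimum; in this class one molecule passes through the saddle point; all at B3LYP-D3(BJ)/def2-SVP, geometries and harmonic frequencies too, as an ideal gas at 298.15 K and 1 atm. From electronic to Gibbs free energy a barrier adds three changes: zero-point energy, thermal enthalpy, and entropy times minus the temperature. A correction of +0.4 kcal/mol leads from 16.8 kcal/mol in electronic energy to 17.2 kcal/mol in free energy. By itself the entropy term is +1.8 kcal/mol: on one molecule's way to the saddle point, translation and nearly all rotation stay as they were. Over 99 counted reactions of the class: a median of +0.7 kcal/mol, -0.1 kcal/mol to +1.2 kcal/mol for four in five; here it lies inside that range. What to try on a further reaction of the class: add 0.7 kcal/mol, allow a margin of 0.8 kcal/mol; at least four cases in five stayed inside that. 16.8 kcal/mol plus 0.7 kcal/mol makes 17.5 kcal/mol; computed: 17.2 kcal/mol; the gap, 0.3 kcal/mol, lies inside the margin.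

How often such an estimate holds was counted on some computed cases of the class; for further cases it may hold less often.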